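`C1CC1[N+:2](=[CH2:6])[O-:3].C[C:9](C=O)=[CH2:5]`

The forecaster thought at once of the formyl group on C9 when it saw this reaction: `C1CC1[N+:2](=[CH2:6])[O-:3].C[C:9](C=O)=[CH2:5]>>C[C@:9]1(C=O)[CH2:6][N:2](C2CC2)[O:3][CH2:5]1`. As drawn, from left to right, this step is a 1,3-dipolar cycloaddition of a nitrone to an alkene. Partner A is `[CH2:6]=[N+:2]([O-:3])C1CC1`, which bears N2, O3 and C6, and partner B is `[CH2:5]=[C:9](C)C=O`, which bears C5 and C9.

Let us walk around the drawing before anything else. On the left, C6 is double-bonded to N2, and N2 carries a formal positive charge, the cyclopropyl group and O3, which carries a formal negative charge. In the other molecule, C9 is double-bonded to C5 and bears the methyl group and the formyl group, while C5 is a methylene end. Two bonds must form, C6-C9 and O3-C5. On the right we see a five-membered ring of C9, C6, N2, O3 and C5. C6-N2 and C9-C5 each drop to a single bond.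

Now back to the forecaster's line of thought. It reasoned that the formyl group withdrew electron density from the alkene and lowered its empty orbital. It judged that this should keep the barrier down. Bond formation at C9 would create a quaternary centre, and the forecaster expected a long C6-C9 at the transition state. The forecaster expected O3-C5 to be the shorter of the two, because the oxygen would reach an open methylene end with good overlap. It judged that both forming bonds would still be distant from their final lengths, and it expected an early transition state.

We turn to the calculation, and we start with the overall shape of the path. The path runs in one stage. The optimised saddle point has C6-C9 at 2.18 Å at the transition state. The forecast of 2.35 Å for C6-C9 turned out 0.17 Å too long. At the oxygen end of the new ring, the same structure shows O3-C5 at 1.95 Å. On that distance, the forecast of 2.05 Å for O3-C5 turned out 0.10 Å too long, which counts as a hit. For scale, we write beside them C6-C9 at 1.56 Å at the product end of the path and O3-C5 at 1.44 Å.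

How far have the bonds come? By bond order is meant the Wiberg bond order in the IAO basis, by charge the IAO charge, at B3LYP-D3(BJ)/def2-SVP. The saddle point carries a bond order of 0.38 for C6-C9 at the transition state and a bond order of 0.47 for O3-C5. Within the frames of the two molecules we find a bond order of 1.36 for C6-N2, a bond order of 1.36 for C9-C5 and a bond order of 1.17 for N2-O3. C6-C9 has made 40% of its change in bond order, and O3-C5 has made 48% of its change in bond order. On average the two forming bonds stand at 44% of their change in bond order, and the calculation adds a synchronicity of 0.91 at the transition state. The blind forecast that the transition state would be early does not hold: the transition state is central.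

The frontier orbitals of the separated molecules go on the board next. The gap from the HOMO of partner A to the LUMO of partner B at B3LYP-D3(BJ)/def2-SVP, 4.4 eV, is smaller than the gap from the HOMO of partner B to the LUMO of partner A at B3LYP-D3(BJ)/def2-SVP, 6.4 eV.

Then we come to the energies. Energies are given in electronic energy at ωB97M-V/def2-TZVP//B3LYP-D3(BJ)/def2-SVP in the gas phase and a barrier is counted from the separated molecules, unless something else is named. What does it cost to bend the two molecules into the shape of the saddle point, and what comes back from their contact? The 16.0 kcal/mol of electronic energy to distort partner A, the 12.2 kcal/mol of electronic energy to distort partner B and the electronic interaction energy of -20.6 kcal/mol between them add up to the barrier of 7.6 kcal/mol in electronic energy above the separated molecules at B3LYP-D3(BJ)/def2-SVP in the gas phase. Across the whole step, the calculation arrives at a -29.2 kcal/mol reaction energy at ωB97M-V/def2-TZVP//B3LYP-D3(BJ)/def2-SVP in the gas phase, in electronic energy, between the separate, relaxed molecules of the two sides.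

And how high is the climb itself? Level after level on the same structures (the saddle point and the minima on both sides, from B3LYP-D3(BJ)/def2-SVP), the barrier in electronic energy above the separated molecules in the gas phase reads 7.6 kcal/mol at B3LYP-D3(BJ)/def2-SVP, 12.1 kcal/mol at B3LYP-D3(BJ)/def2-TZVP, 9.0 kcal/mol at ωB97X-D/def2-SVP, 13.4 kcal/mol at ωB97X-D/def2-TZVP and 12.0 kcal/mol at ωB97M-V/def2-TZVP. The blind forecast of 13.0 kcal/mol for the barrier in electronic energy above the separated molecules at ωB97M-V/def2-TZVP//B3LYP-D3(BJ)/def2-SVP in the gas phase turned out 1.0 kcal/mol too high, which counts as a hit. The transition state computed for this step is the exo one.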